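The question is how high the barrier stands on each of four rival paths from the two molecules below, and what goes with that barrier. In the diene `CCS/[CH:9]=[CH:3]/[CH:8]=[CH2:4]` the ethylthio group sits on C9, one end of the diene, while the other end, C4, is an unsubstituted methylene end. In the aldehyde `FC[CH:5]=[O:1]` the carbonyl carbon C5 carries a hydrogen and the fluoromethyl group, and it is doubly bonded to O1.

Two pairings are open. In the meta pairing, drawn as `CCS/[CH:9]=[CH:3]/[CH:8]=[CH2:4].FC[CH:5]=[O:1]>>CCS[C@H:9]1[CH:3]=[CH:8][CH2:4][C@@H:5](CF)[O:1]1`, C4-C5 and C9-O1 form, and C9 ends up bonded to both sulfur and oxygen. In the ortho pairing, drawn as `CCS/[CH:9]=[CH:3]/[CH:8]=[CH2:4].FC[CH:5]=[O:1]>>CCS[C@@H:9]1[CH:3]=[CH:8][CH2:4][O:1][C@@H:5]1CF`, C9-C5 and C4-O1 form. In both pairings C5-O1, C9-C3 and C8-C4 drop to single bonds and C3-C8 rises to a double bond. Each pairing comes as an endo and an exo path with the same bonds, and the reacting atoms form a ring of six atoms at every transition state. The meta paths lead to `CCS[C@H]1C=CC[C@@H](CF)O1` (endo) and `CCS[C@@H]1C=CC[C@@H](CF)O1` (exo), the ortho paths to `CCS[C@@H]1C=CCO[C@@H]1CF` (endo) and `CCS[C@@H]1C=CCO[C@H]1CF` (exo).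

The forecaster reasoned that the sulfur lone pair would push electron density through the diene and that C4 would gain the largest nucleophilic character. It reasoned that the fluorine two bonds away would make C5 the electron-poor end of the carbonyl. The forecaster expected that joining C4 to C5 would be the electronically matched pairing, with O1 closing onto C9. The forecaster expected that both meta paths would lie well below both ortho paths. The forecaster reasoned that the endo fluoromethyl group would interact favourably with the diene framework, so the endo meta path should lie a little below the exo meta path. The forecaster reasoned that the endo ortho form would suffer from the fluoromethyl group beside the ethylthio-bearing carbon, so the exo ortho path should lie below the endo ortho path.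

Energies are given in electronic energy at ωB97M-V/def2-TZVP//B3LYP-D3(BJ)/def2-SVP in the gas phase and a barrier is counted from the separated molecules, unless something else is named. On the sequence of the four barriers: the blind forecast that the barriers would rise in the order the endo meta path, the exo meta path, the exo ortho path and the endo ortho path holds as far as the calculation tells them apart: in rising order of the barrier in electronic energy above the separated molecules at ωB97M-V/def2-TZVP//B3LYP-D3(BJ)/def2-SVP in the gas phase: the endo meta path, 16.7 kcal/mol; the exo meta path, 18.2 kcal/mol; the endo ortho path, 25.3 kcal/mol, and the exo ortho path, 25.6 kcal/mol, about the same.

The endo meta path is favoured over the exo meta path, of the paths computed. Between these two meta paths, the barrier in electronic energy above the separated molecules at ωB97M-V/def2-TZVP//B3LYP-D3(BJ)/def2-SVP in the gas phase of the endo meta path lies 1.5 kcal/mol below that of the exo meta path. Set against the endo ortho path, the barrier in electronic energy above the separated molecules at ωB97M-V/def2-TZVP//B3LYP-D3(BJ)/def2-SVP in the gas phase of the endo meta path lies 8.6 kcal/mol below that of the endo ortho path.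

For the transition states, the bond orders are of Wiberg's kind, in the IAO basis and the charges are IAO charges, at B3LYP-D3(BJ)/def2-SVP. Take the meta pair, with C4-C5 and C9-O1 forming. In the calculation, the two forming bonds have made 38% of their change in bond order on average at the transition state of the endo meta path, and C4-C5 is further along than C9-O1 at the transition state of the endo meta path. Likewise the two forming bonds have made 37% of their change in bond order on average at the transition state of the exo meta path, and at the transition state of the exo meta path, C4-C5 is further along than C9-O1. The transition state of the endo meta path is early, and the transition state of the exo meta path is early.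

Now the ortho pair, with C9-C5 and C4-O1 forming. Here the two forming bonds have made 45% of their change in bond order on average at the transition state of the endo ortho path, and C9-C5 and C4-O1 are about equally far along at the transition state of the endo ortho path. For its exo partner, the two forming bonds have made 42% of their change in bond order on average at the transition state of the exo ortho path, and at the transition state of the exo ortho path, C9-C5 and C4-O1 are about equally far along. The transition state of the endo ortho path is central, and the transition state of the exo ortho path is central. On the balance between the two forming bonds, in rising order of the synchronicity at the transition state: the exo meta path, 0.53, and the endo meta path, 0.55, about the same; the endo ortho path, 0.98, and the exo ortho path, 1.00, about the same.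

Now the products. In rising order of the reaction energy in electronic energy between the separate, relaxed molecules of the two sides at ωB97M-V/def2-TZVP//B3LYP-D3(BJ)/def2-SVP in the gas phase: the exo meta path, -32.0 kcal/mol; the endo meta path, -29.5 kcal/mol; the endo ortho path, -27.9 kcal/mol, and the exo ortho path, -27.7 kcal/mol, about the same. Does the reaction energy go along with the barrier here?

Among the four paths, in four of the five pairs that differ in both, the lower barrier in electronic energy above the separated molecules at ωB97M-V/def2-TZVP//B3LYP-D3(BJ)/def2-SVP in the gas phase goes with the lower reaction energy between the separate, relaxed molecules of the two sides, in the other one with the higher.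

The next quantity is the charge on the carbonyl carbon C5. In rising order of the charge on C5 at the transition state: the endo ortho path, 0.13 e, and the exo ortho path, 0.13 e, about the same; the endo meta path, 0.16 e, and the exo meta path, 0.17 e, about the same. Does the charge on C5 go along with the barrier?

Among the four paths, in every pair that differs in both, the lower barrier in electronic energy above the separated molecules at ωB97M-V/def2-TZVP//B3LYP-D3(BJ)/def2-SVP in the gas phase goes with the more positive charge on C5 at the transition state; in one further pair the barrier differs though that charge does not.

The carbonyl oxygen O1 comes next. The meta paths show a charge of -0.53 e on O1 at the transition state of the endo meta path and a charge of -0.54 e on O1 at the transition state of the exo meta path. The ortho paths show a charge of -0.43 e on O1 at the transition state of the endo ortho path and a charge of -0.41 e on O1 at the transition state of the exo ortho path. Does the charge on O1 go along with the barrier?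

Among the four paths, in every pair that differs in both, the lower barrier in electronic energy above the separated molecules at ωB97M-V/def2-TZVP//B3LYP-D3(BJ)/def2-SVP in the gas phase goes with the more negative charge on O1 at the transition state; in one further pair the barrier differs though that charge does not.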